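Question: for the step `C[C:9](=[CH2:7])[CH3:2].[NH:6]=[CH2:3]>>C[C:9]([CH2:7][CH2:3][NH2:6])=[CH2:2]`, what did a forecast from the structures alone say about the barrier, the lengths of the changing bonds and the position of the transition state, and what does the calculation give?

The forecaster could see the two drawn reactants, the drawn product, the list of bonds that change, the level of theory and the medium. It could see no energy, no length and no bond order from the calculation. To fix the names, partner A is `[CH2:7]=[C:9](C)[CH3:2]`, which bears C2, H2, C7 and C9, and partner B is `[CH2:3]=[NH:6]`, which bears C3 and N6. The drawn structures tell what has to happen. C3-C7 forms and joins the two molecules. N6-H2 forms, and C2-H2 breaks, so H2 moves from carbon to nitrogen. C9-C7 drops to a single bond, C2-C9 rises to a double bond, and C3-N6 drops to a single bond. The reacting atoms C2, H2, N6, C3, C7 and C9 close a ring of six atoms at the transition state.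

Now the forecast. The forecaster reasoned that all three bond changes would happen at once through this ring. The forecaster argued that the carbon-hydrogen bond to be broken is a primary allylic one, and that the alkene made should be of the same substitution as the alkene spent. It reasoned that partner B, bearing no group to pull electrons from carbon or nitrogen, would be a poor acceptor at C3. The forecaster thought that nitrogen would take up the hydrogen reasonably well. From these points the forecaster concluded that the climb from the complex of the two partners should be that of a reaction between unactivated partners. For the geometry the forecaster pictured a hydrogen transfer partly on its way, with C2-H2 expected to be stretched beyond its resting length. The forecaster held that C3-C7 would still be long at that point. Because it thought the driving force would be close to zero, the forecaster judged that the transition state should lie midway along the path.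

Next, the calculated geometry. The calculation starts from C2-H2 at 1.10 Å at the reactant end of the path. At the saddle point it gives C3-C7 at 2.16 Å and N6-H2 at 1.33 Å and C2-H2 at 1.37 Å at the transition state. The path ends with C3-C7 at 1.55 Å at the product end of the path and N6-H2 at 1.02 Å. The saddle point has a single imaginary frequency of 1469i cm-1. In that mode, N6-H2 makes up 50% of the stretching of the three forming and breaking bonds in the imaginary mode, and C2-H2 makes up 50% of the stretching of the three forming and breaking bonds in the imaginary mode. For the carbon-carbon contact, C3-C7 makes up 1% of the stretching of the three forming and breaking bonds in the imaginary mode.

How far have the bonds changed there? As a convention, the charges are IAO charges and the bond orders are of Wiberg's kind, in the IAO basis, at B3LYP-D3(BJ)/def2-SVP. The calculation gives a C3-C7 bond order of 0.41 at the transition state, an N6-H2 bond order of 0.45 and a C2-H2 bond order of 0.45. For the two bonds to H2, at the transition state, C2-H2 and N6-H2 are about equally far along. Over the whole set, the three forming and breaking bonds have made 47% of their change in bond order on average at the transition state. As for the course of events, along the path the bonds change in one stage.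

Now the energies. As a convention, what follows is electronic energy at ωB97M-V/def2-TZVP on geometries from B3LYP-D3(BJ)/def2-SVP in the gas phase wherever nothing else is named, with each barrier counted from the complex of the two partners. The calculation gives a 32.2 kcal/mol barrier in electronic energy above the complex of the two partners at ωB97M-V/def2-TZVP//B3LYP-D3(BJ)/def2-SVP in the gas phase. For the whole step the calculation gives a reaction energy of -18.6 kcal/mol in electronic energy between the minima at the two ends of the path at ωB97M-V/def2-TZVP//B3LYP-D3(BJ)/def2-SVP in the gas phase. At this level and between these minima, the step runs further downhill than the forecaster's guess of a driving force close to zero.

The verdicts come guess by guess. On the barrier: the blind forecast of 33.0 kcal/mol for the barrier in electronic energy above the complex of the two partners at ωB97M-V/def2-TZVP//B3LYP-D3(BJ)/def2-SVP in the gas phase came out 0.8 kcal/mol too high, which counts as a hit. On the new carbon-carbon bond: the blind forecast of 2.15 Å for C3-C7 at the transition state came out 0.01 Å too short, which counts as a hit. On the breaking bond to hydrogen: the forecast of 1.35 Å for C2-H2 came out 0.02 Å too short, which counts as a hit. On where the saddle point lies: the blind forecast that the transition state would be central holds: the transition state is central.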